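Let us put the step on the board and read it slowly: `O=S(=O)(Nc1cccc2[C@@H:9](c3nc[nH]c3)CCCc21)CCC.c1c2c(C([N:7]([O:2])C2=O)=O)ccc1>>C1C[C:9](c2nc[nH]c2)c2c(c(ccc2)NS(=O)(=O)CCC)C1.c12ccccc2C([N:7](C1=O)[OH:2])=O`.

We have to break C9-H9 and form H9-O2. The drawing shows a hydrogen atom transfer to the phthalimide N-oxyl radical.

What sits on the reacting atoms? On the left, in the substrate, C9 belongs to a six-membered carbon ring fused to a benzene ring. Besides H9, it carries a ring methylene, a carbon of that benzene ring and a carbon of a five-membered ring with two nitrogens. The benzene ring bears a sulfonamide group as well. In the phthalimide oxyl, O2 is the radical centre and is bonded to N7. N7 stands between two carbonyl groups in a five-membered ring. On the right, C9 has lost H9 and is the radical centre, and O2 carries the former H9.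

We take our bearings from C9-H9 measuring 1.10 Å at the start of the path and H9-O2 measuring 0.98 Å in the path's last minimum. Where do C9-H9 and H9-O2 stand at the transition state? The optimised structure has 1.30 Å for H9-O2 and 1.27 Å for C9-H9 at the saddle. And what of N7-O2, drawn single on both sides? We read N7-O2 measuring 1.25 Å at the path's reactant end, N7-O2 measuring 1.31 Å at the saddle and N7-O2 measuring 1.36 Å at the path's product end.

How high does the barrier come out, with both rings on C9 and both carbonyl groups beside N7, and where does the step finish? For the energies, the scale is gas-phase free energy (Grimme's treatment of low modes, 1 atm and 298 K), from the two partners' complex. Behind both geometries and energies stands the neural network potential OrbMol v2. The potential imitates ωB97M-V/def2-TZVPD. The electronic energies were corrected by a small network taught on related steps at the potential's target DFT level. The climb comes out as a barrier of 14.3 kcal/mol. For the step as drawn, we have a -7.3 kcal/mol reaction energy, between the path's two minima, where the products remain together as one complex. One arrangement and conformer of the partners was followed, and a lower one may exist. The thermal terms stem from the potential without the correction.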